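Let us start with what is drawn on the board. Both reactants, `CO[C:3]1=[N:7][C@H:2](C2OCCO2)[CH2:6]1` and `CO[C:3]1=[N:7][C@@H:2](c2ccc(C(F)(F)F)cc2)[CH2:6]1`, are four-membered rings. The ring atoms are C2, C3, N7 and C6. C3 carries a methoxy group and a double bond to N7, C6 is a methylene, and C2 carries a hydrogen and the group we vary. That group is the dioxolanyl group in one member and 4-(trifluoromethyl)phenyl in the other. We write one of the two reactions out in full: `CO[C:3]1=[N:7][C@H:2](C2OCCO2)[CH2:6]1>>CO[C:3](/[N:7]=[CH:2]/C1OCCO1)=[CH2:6]`. Now we read off the changes. C6-C2 breaks. C6-C3 rises to a double bond, N7-C2 rises to a double bond, and C3-N7 drops to a single bond. The varied group therefore sits on an atom that loses a bond: C2 is one end of the bond that breaks.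

What might a chemist make of this from the structures alone? One would expect the aryl ring to conjugate with the forming imine and with the density building up on C2 at the transition state. The forecaster reasoned that the aryl group would gain nothing of this in the reactant. It thought the trifluoromethyl group would leave the ring still able to delocalize a partly broken bond. The dioxolanyl group would offer no pi system, and its inductive pull should destabilize a centre losing bonding. The forecaster concluded that the 4-(trifluoromethyl)phenyl member would have the lower barrier, with the gap coming from this conjugation.

Unless something else is named, an energy here is an electronic energy at ωB97M-V/def2-TZVP on geometries from B3LYP-D3(BJ)/def2-SVP in the gas phase, and a barrier is counted from the minimum at the reactant end of the path. On the direction of the effect, the blind forecast that the 4-(trifluoromethyl)phenyl member would have the lower barrier holds: the barrier in electronic energy above the minimum at the reactant end of the path at ωB97M-V/def2-TZVP//B3LYP-D3(BJ)/def2-SVP in the gas phase for the 4-(trifluoromethyl)phenyl member, 34.6 kcal/mol, is lower than that for the 1,3-dioxolan-2-yl member, 40.9 kcal/mol. The blind forecast of 3.0 kcal/mol for the gap by which the 4-(trifluoromethyl)phenyl member would lie below the other, both barriers taken in electronic energy above the minimum at the reactant end of the path at ωB97M-V/def2-TZVP//B3LYP-D3(BJ)/def2-SVP in the gas phase, came out 3.3 kcal/mol too small. Read from member to member, the barrier in electronic energy above the minimum at the reactant end of the path at ωB97M-V/def2-TZVP//B3LYP-D3(BJ)/def2-SVP in the gas phase of the 4-(trifluoromethyl)phenyl member lies 6.3 kcal/mol below that of the 1,3-dioxolan-2-yl member.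

Now we look at each member's transition state. The bond orders are of Wiberg's kind, in the IAO basis and the charges are IAO charges, at B3LYP-D3(BJ)/def2-SVP. We take the bond that breaks, with its two end atoms, since the varied group stands on one of them. The two members are about the same in the C6-C2 distance, the charge on C6 and the charge on C2, all at the transition state. How is the saddle point placed between the two ends of the path? The transition state is central in both members. And where does the step end? The reaction energy in electronic energy between the minima at the two ends of the path at ωB97M-V/def2-TZVP//B3LYP-D3(BJ)/def2-SVP in the gas phase for the 1,3-dioxolan-2-yl member, 11.0 kcal/mol, is higher than that for the 4-(trifluoromethyl)phenyl member, 5.8 kcal/mol. Last, we put one more pair of barriers on the board. The dioxolanyl member comes to a 36.9 kcal/mol barrier in electronic energy above the minimum at the reactant end of the path at B3LYP-D3(BJ)/def2-SVP in the gas phase for the 1,3-dioxolan-2-yl member. The 4-(trifluoromethyl)phenyl member comes to a 29.2 kcal/mol barrier in electronic energy above the minimum at the reactant end of the path at B3LYP-D3(BJ)/def2-SVP in the gas phase for the 4-(trifluoromethyl)phenyl member.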